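A: Take this step: `C[S@@:5](=[O:7])[C:1]1(c2cccnc2)CC[CH2:4]1>>C[S:5][OH:7].c1cncc([C:1]2=[CH:4]CC2)c1`. The forecaster's first thought on seeing it was that the product would have a double bond inside a four-membered ring, conjugated with the pyridine ring.

B: Which way would that push the step?

A: Both ways. In the forecaster's view the conjugation should help the step along. It reasoned that a double bond in so small a ring should work against the step.

B: Before the barrier, walk me through the drawing.

A: C1 bears S5 and the pyridine ring. C4 is its ring neighbour and bears H4. As drawn, H4-O7 forms, H4-C4 breaks and C1-S5 breaks, while C4-C1 rises to a double bond and S5-O7 drops to a single bond. As drawn, from left to right, this step is a sulfoxide syn elimination.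

B: What barrier did the forecaster settle on?

A: The forecaster expected a barrier somewhat above that of an aryl-substituted sulfoxide with no such ring.

B: And the geometry of the saddle point?

A: The forecaster pictured C1-S5 stretched considerably at the transition state. H4-C4 should be elongated there and still partly intact. It reasoned that bond-breaking progress would be about equal in both coordinates. The forecaster concluded that the transition state would be central.

B: Now the calculation. What kind of saddle point does it locate?

A: The optimised structure has a single imaginary frequency of 947i cm-1. The path has a single stage.

B: Which motions make up that mode?

A: H4-O7 makes up 55% of the stretching of the three forming and breaking bonds in the imaginary mode, and H4-C4 makes up 45% of the stretching of the three forming and breaking bonds in the imaginary mode. C1-S5 makes up 0% of the stretching of the three forming and breaking bonds in the imaginary mode.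

B: How long is the bond to the departing hydrogen?

A: The calculation has H4-C4 measuring 1.10 Å at the reactant end of the path and H4-C4 measuring 1.30 Å at the transition state. The forecast of 1.35 Å for H4-C4 proved 0.05 Å too long, which counts as a hit.

B: And the carbon-sulfur bond?

A: For that bond the computed structures hold C1-S5 measuring 1.89 Å at the reactant end of the path and C1-S5 measuring 2.59 Å at the transition state. The forecast of 2.30 Å for C1-S5 proved 0.29 Å too short.

B: Where does the hydrogen stand relative to oxygen?

A: The new bond shows H4-O7 measuring 1.30 Å, set against H4-O7 measuring 0.98 Å at the product end of the path.

B: How far has each bond come in electronic terms?

A: One definition goes ahead of that answer: by bond order is meant the Wiberg bond order in the IAO basis, by charge the IAO charge, at B3LYP-D3(BJ)/def2-SVP. The saddle point carries an H4-O7 bond order of 0.39 at the transition state and an H4-C4 bond order of 0.50. The bond order of H4-C4 at the transition state, 0.50, is larger than that of C1-S5, 0.29. The ring bond between C4 and C1 appears with a C4-C1 bond order of 1.29 at the transition state.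

B: And as progress toward the product?

A: H4-O7 has covered 46% of the way to its product bond order at the transition state, and H4-C4 has covered 49% of the way to its product bond order. H4-C4 and H4-O7 are about equally far along at the transition state. C1-S5 has covered 64% of the way to its product bond order at the transition state. The three forming and breaking bonds have made 53% of their change in bond order on average. The blind forecast that the transition state would be central holds: the saddle point is central.

B: What do the charges on the sulfinyl unit do?

A: On sulfur stands S5 with a charge of 1.02 e at the reactant end of the path, and beside it S5 with a charge of 0.58 e at the transition state. On oxygen stands O7 with a charge of -0.87 e at the reactant end of the path, and beside it O7 with a charge of -0.68 e at the transition state.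

B: That leaves the energies.

A: Unless something else is named, barriers are counted from the minimum at the reactant end of the path and given in electronic energy, in the gas phase, at B3LYP-D3(BJ)/def2-TZVP//B3LYP-D3(BJ)/def2-SVP. Between the two ends, the computed profile has a reaction energy that comes to 11.6 kcal/mol in electronic energy between the minima at the two ends of the path at B3LYP-D3(BJ)/def2-TZVP//B3LYP-D3(BJ)/def2-SVP in the gas phase. The climb to the saddle point comes out as a barrier that comes to 29.1 kcal/mol in electronic energy above the minimum at the reactant end of the path at B3LYP-D3(BJ)/def2-TZVP//B3LYP-D3(BJ)/def2-SVP in the gas phase. The blind forecast of 32.0 kcal/mol for the barrier in electronic energy above the minimum at the reactant end of the path at B3LYP-D3(BJ)/def2-TZVP//B3LYP-D3(BJ)/def2-SVP in the gas phase proved 2.9 kcal/mol too high. With the geometries unchanged, a better level, ωB97M-V/def2-TZVP, gives this step a barrier of 37.0 kcal/mol.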